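`CC(C)(C)[C@@H:8]1[CH2:1][C:2](=O)[O:4]1>>CC(C)(C)[CH:8]=[CH2:1].O=[C:2]=[O:4]`

`O=[C:2]1[CH2:1][C@H:8](c2ccncc2)[O:4]1>>O=[C:2]=[O:4].c1cc([CH:8]=[CH2:1])ccn1`

Read from left to right, both reactions drawn here are of one class: each is a loss of carbon dioxide from a beta-lactone ([2+2] cycloreversion to an alkene).

The single change between the two structures is the group on C8. The tert-butyl member carries a tert-butyl group there, a quaternary carbon with three methyl groups; the 4-pyridyl member carries a pyridine ring, joined through the ring carbon opposite the nitrogen. The rest of the reactant is shared. Each reactant is a four-membered ring of three carbons and one oxygen. Around that ring, C1 is a methylene, C2 is the carbonyl carbon with its second oxygen outside the ring, O4 is the ring oxygen, and C8 holds one hydrogen and the varied group. In both members two bonds break, C1-C2 and C8-O4, and the ring comes apart into two molecules. C1-C8 rises to a double bond, and O4-C2 rises to a double bond. The varied group therefore sits directly on a reacting atom: C8 loses its bond to O4. C2 leaves with O4 and the carbonyl oxygen as carbon dioxide. C1 and C8 remain as an alkene with a methylene end: the tert-butyl member gives the alkene with a tert-butyl group on C8, and the 4-pyridyl member gives the alkene with the pyridine ring on C8.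

Each structure is the one optimised in the gas phase, with the solvent model added by a single-point calculation; which barrier is the lower is said only for gaps over 1.0 kcal/mol; for either member a barrier is the height above the reactant at its lowest located minimum; every barrier below is an electronic energy at B3LYP-D3(BJ)/def2-SVP.

In the gas phase the barrier is 36.3 kcal/mol for the tert-butyl member and 35.2 kcal/mol for the 4-pyridyl member; the gap is 1.1 kcal/mol, and the lower barrier is the 4-pyridyl member's.

The barriers in a conductor-like polarizable continuum model of acetonitrile are 33.4 kcal/mol for the tert-butyl member and 31.4 kcal/mol for the 4-pyridyl member; the gap is 2.0 kcal/mol, and the lower barrier is the 4-pyridyl member's.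

Going from the gas phase to the conductor-like model of acetonitrile, the barrier of the tert-butyl member moves by -2.9 kcal/mol, that of the 4-pyridyl member by -3.8 kcal/mol; the gap between the two, counted as the 4-pyridyl member's barrier less the tert-butyl member's, changes from -1.1 kcal/mol to -2.0 kcal/mol, by 0.9 kcal/mol.

With 196 pairs of 106 reactions of this class counted, the median size of a barrier's move is 4.3 kcal/mol, that of a gap's move 1.4 kcal/mol; 3.1 kcal/mol or less is the move of eight gaps in ten; of the 151 pairs whose gap is called in the gas phase, the order in the conductor-like model of acetonitrile is the same in 140, the reverse in none and too close to call in 11; this pair is one of those counted.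

As for a further pair of this class, the gap in the gas phase stands for the gap in the conductor-like model of acetonitrile, give or take 3.1 kcal/mol in eight cases of ten; a single barrier is another matter: its median move, 4.3 kcal/mol, is at least twice the gap's, 1.4 kcal/mol; how true the continuum model is lies outside these numbers.

This pair's gap moves by 0.9 kcal/mol, within the allowance of 3.1 kcal/mol; the order of the two holds, with the 4-pyridyl member the lower in the gas phase as in the conductor-like model of acetonitrile.

How often such an estimate holds was counted on some computed cases of the class; for further cases it may hold less often.

Outside that comparison, on the same geometries, the more reliable ωB97M-V/def2-TZVP gives gas-phase barriers of 40.8 kcal/mol for the tert-butyl member and 42.0 kcal/mol for the 4-pyridyl member. By those values the tert-butyl member has the lower barrier, the reverse of the order found above. In acetonitrile, by the same solvent shifts as above, they become 37.9 kcal/mol for the tert-butyl member and 38.2 kcal/mol for the 4-pyridyl member, so there the two barriers are too close to rank.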